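`C/[N:3]=[N+:4](\C)[N-:1]C(=O)C(F)(F)F.C[C:5]#[C:7]C(F)F`

Look at the ring of five reacting atoms at the saddle point of this step: N3, N4 and N1 from one partner, C5 and C7 from the other. Here is the reaction as drawn, with those labels on it: `C/[N:3]=[N+:4](\C)[N-:1]C(=O)C(F)(F)F.C[C:5]#[C:7]C(F)F>>C[N:3]1[N:4](C)[N:1](C(=O)C(F)(F)F)[C:5](C)=[C:7]1C(F)F`. What can you read off it? On the left, N3 carries a methyl group and is double-bonded to N4, which carries another methyl group and the formal positive charge. N1 holds the formal negative charge and the trifluoroacetyl group. In the other molecule, C5 bears a methyl group and C7 a difluoromethyl group, and a triple bond joins them. Which bonds must change? N3-C7 forms, N1-C5 forms, N3-N4 drops to a single bond, and C7-C5 drops to a double bond. As drawn, from left to right, this step is a 1,3-dipolar cycloaddition of an azimine to an alkyne.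

Where do the structures come from? The saddle point and the minima on both sides were optimised at B3LYP-D3(BJ)/def2-SVP, and every other level you meet today is a single point on those structures. Two questions are open. What does each change of level do to the barrier? And how large are the barrier and the reaction energy at each level? Before any energy, fix the convention: unless something else is named, an energy here is an electronic energy at B3LYP-D3(BJ)/def2-SVP in the gas phase, and a barrier is counted from the complex of the two partners.

Begin with the shifts. Start with a change of basis set alone: in electronic energy in the gas phase, the change from B3LYP-D3(BJ)/def2-SVP to B3LYP-D3(BJ)/6-31G(d)//B3LYP-D3(BJ)/def2-SVP moves the barrier, counted from the complex of the two partners, by 0.7 kcal/mol, which counts as about the same. Now let the change reach both functional and basis set: in electronic energy in the gas phase, the change from B3LYP-D3(BJ)/def2-SVP to M06-2X/def2-TZVP//B3LYP-D3(BJ)/def2-SVP raises the barrier, counted from the complex of the two partners, by 2.7 kcal/mol. The next level is again a change of both: in electronic energy in the gas phase, the change from B3LYP-D3(BJ)/def2-SVP to PBE0-D3(BJ)/def2-TZVP//B3LYP-D3(BJ)/def2-SVP moves the barrier, counted from the complex of the two partners, by 0.2 kcal/mol, which counts as about the same. Two levels remain, and you take them in turn. One is a change of functional and basis set once more: in electronic energy in the gas phase, the change from B3LYP-D3(BJ)/def2-SVP to ωB97M-V/def2-TZVP//B3LYP-D3(BJ)/def2-SVP raises the barrier, counted from the complex of the two partners, by 2.3 kcal/mol. The other is a change of functional alone: in electronic energy in the gas phase, the change from B3LYP-D3(BJ)/def2-SVP to ωB97X-D/def2-SVP//B3LYP-D3(BJ)/def2-SVP raises the barrier, counted from the complex of the two partners, by 2.3 kcal/mol.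

How high, then, is the barrier at each level? Read in the same order, with the geometry's own level at the head, keeping the structures of the saddle point and of the minima on both sides as B3LYP-D3(BJ)/def2-SVP gave them, the barrier in electronic energy above the complex of the two partners in the gas phase is 16.0 kcal/mol at B3LYP-D3(BJ)/def2-SVP, 15.4 kcal/mol at B3LYP-D3(BJ)/6-31G(d), 18.8 kcal/mol at M06-2X/def2-TZVP, 15.8 kcal/mol at PBE0-D3(BJ)/def2-TZVP, 18.3 kcal/mol at ωB97M-V/def2-TZVP and 18.3 kcal/mol at ωB97X-D/def2-SVP.

Now the reaction energies, in that order again. You start from a reaction energy of -46.7 kcal/mol in electronic energy between the minima at the two ends of the path at B3LYP-D3(BJ)/def2-SVP in the gas phase. The change of basis set alone brings a reaction energy of -45.0 kcal/mol in electronic energy between the minima at the two ends of the path at B3LYP-D3(BJ)/6-31G(d)//B3LYP-D3(BJ)/def2-SVP in the gas phase. The next level has a reaction energy of -46.4 kcal/mol in electronic energy between the minima at the two ends of the path at M06-2X/def2-TZVP//B3LYP-D3(BJ)/def2-SVP in the gas phase. After it comes a reaction energy of -49.5 kcal/mol in electronic energy between the minima at the two ends of the path at PBE0-D3(BJ)/def2-TZVP//B3LYP-D3(BJ)/def2-SVP in the gas phase. Then you reach a reaction energy of -47.6 kcal/mol in electronic energy between the minima at the two ends of the path at ωB97M-V/def2-TZVP//B3LYP-D3(BJ)/def2-SVP in the gas phase. The last level in the row has a reaction energy of -53.9 kcal/mol in electronic energy between the minima at the two ends of the path at ωB97X-D/def2-SVP//B3LYP-D3(BJ)/def2-SVP in the gas phase.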